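A: We start at the reactant end of the path, the allyl sulfinate with all its bonds as drawn on the left. The whole step, with labels on the reacting atoms, is `CC(=O)c1ccc([S@@:6](=O)[O:5][CH2:2][CH:4]=[CH2:1])cc1>>CC(=O)c1ccc([S@:6](=O)([CH2:1][CH:4]=[CH2:2])=[O:5])cc1`

B: Take me through the left-hand side, atom by atom.

A: S6 carries three groups: the benzene ring, a terminal oxygen drawn double, and O5 on a single bond. O5 is joined to C2, a methylene carbon. C2 is joined to C4, and C4 is double-bonded to the terminal carbon C1. The ring also bears an acetyl group opposite the sulfur.

B: Now the right-hand side, and the bonds that have to change to reach it.

A: On the right, S6 is bonded to C1, and C2 has parted from O5. So C1-S6 forms and C2-O5 breaks. In the drawing, C4-C2 rises to a double bond, C1-C4 drops to a single bond and O5-S6 rises to a double bond. S6 ends with four neighbours: the ring carbon, two oxygens and C1. The allyl unit is thus attached through its other end. The step drawn here, read from left to right, is a [2,3] rearrangement of an allyl sulfinate to an allyl sulfone. At the transition state the reacting atoms S6, O5, C2, C4 and C1 form a ring of five atoms.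

B: Fine. Lay down the terms for the numbers.

A: What follows is electronic energy at B3LYP-D3(BJ)/def2-SVP in the gas phase wherever nothing else is named, with each barrier counted from the minimum at the reactant end of the path. Throughout, the bond orders are of Wiberg's kind, in the IAO basis.

B: Take C2-O5 and C1-S6 at a point on the climb.

A: At 25% of the stretch of the path in which the bonds change the electronic energy at B3LYP-D3(BJ)/def2-SVP in the gas phase is 31.6 kcal/mol above the minimum at the reactant end of the path, with C1-S6 at 2.58 Å (bond order 0.14), C2-O5 at 1.88 Å (0.56).

B: Where does the transition state lie?

A: The transition state lies at 37% of the stretch of the path in which the bonds change.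

B: How high is it?

A: The calculation gives a barrier of 33.3 kcal/mol in electronic energy above the minimum at the reactant end of the path at B3LYP-D3(BJ)/def2-SVP in the gas phase. Beside it stands a barrier of 34.7 kcal/mol in electronic energy above the minimum at the reactant end of the path at ωB97M-V/def2-TZVP//B3LYP-D3(BJ)/def2-SVP in the gas phase.

B: Do the two bonds change together or one after the other?

A: Along the path C1-S6 lags behind C2-O5.

B: At which place in the stretch does each bond reach its midpoint?

A: C2-O5 is half changed at 30% of the stretch of the path in which the bonds change. C1-S6 is half changed at 55% of that stretch.

B: How far have the two bonds come at the transition state, judged by bond order?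

A: The two forming and breaking bonds have made 46% of their change in bond order at the transition state, on average: by that measure (under 40% early, over 60% late) it is central; where it lies on the way, in per cent of the stretch, is another measure. The path has a single stage.

B: Now look once more at C1-S6 and C2-O5.

A: At 49% of the stretch of the path in which the bonds change the electronic energy at B3LYP-D3(BJ)/def2-SVP in the gas phase is 31.9 kcal/mol above the minimum at the reactant end of the path, with C1-S6 at 2.43 Å (bond order 0.33), C2-O5 at 2.21 Å (0.23). At 49% of that stretch the path is not yet at its end: the energy there lies 30.0 kcal/mol above the minimum at the product end of the path. The step has a 1.9 kcal/mol reaction energy in electronic energy between the minima at the two ends of the path at B3LYP-D3(BJ)/def2-SVP in the gas phase. A basis as small as def2-SVP describes oxidised sulfur poorly. B3LYP-D3(BJ)/def2-SVP puts this step's reaction energy too high: on the same geometries ωB97M-V/def2-TZVP gives -11.8 kcal/mol. In electronic energy the step is therefore downhill, not uphill.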